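`C[C:2]#[N+:7][CH2-:3].CC[C:8]#[C:5]C`

In the first reactant, C2 carries a methyl group and is triply bonded to N7, which bears the formal positive charge. The other neighbour of N7 is C3, a methylene end with the formal negative charge. In the second reactant, the triple bond C5-C8 has a methyl group on C5 and an ethyl group on C8. The reaction as drawn is `C[C:2]#[N+:7][CH2-:3].CC[C:8]#[C:5]C>>CC[C:8]1=[C:5](C)[C:2](C)=[N:7][CH2:3]1`. As drawn, from left to right, this step is a 1,3-dipolar cycloaddition of a nitrile ylide to an alkyne. Two bonds form, C2-C5 and C3-C8, and C5-C8 is drawn as a double bond in the product. The product is a five-membered ring with one nitrogen atom and a carbon-nitrogen double bond.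

The forecaster reasoned that trading two pi bonds for two sigma bonds would release a great deal of energy. It reasoned that the high-energy ylide would add to that driving force. The forecaster thought that the saturated ring methylene at C3 would limit that release. For the barrier, the forecaster judged that a nucleophilic dipole should prefer an electron-poor alkyne. The alkyl groups here should therefore raise the barrier somewhat. The forecaster assumed that the ylide would bend easily and lose little in distortion; it concluded that this should temper that push.

Numbers need a convention. The level is ωB97M-V/def2-TZVP//B3LYP-D3(BJ)/def2-SVP in the gas phase, the energies are given in electronic energy and a barrier is counted from the separated molecules, unless something else is named. The calculation finds a barrier of 11.5 kcal/mol in electronic energy above the separated molecules at ωB97M-V/def2-TZVP//B3LYP-D3(BJ)/def2-SVP in the gas phase. The blind forecast of 11.0 kcal/mol for the barrier in electronic energy above the separated molecules at ωB97M-V/def2-TZVP//B3LYP-D3(BJ)/def2-SVP in the gas phase lies 0.5 kcal/mol under the calculated value and counts as a hit.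

A second starting point is the complex of the two partners. That count gives a barrier of 15.8 kcal/mol in electronic energy above the complex of the two partners at ωB97M-V/def2-TZVP//B3LYP-D3(BJ)/def2-SVP in the gas phase. The two zeros can also be compared with the method that gave the structures. Counted from the complex of the two partners the barrier in electronic energy at B3LYP-D3(BJ)/def2-SVP in the gas phase is 5.7 kcal/mol higher than counted from the separated molecules. Keep basis-set superposition in mind: with a double-zeta basis, partners that sit close use each other's basis functions, so the complex and the saddle point both come out a few kcal/mol too low relative to the separated molecules.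

The next question is the method. Keeping the structures of the saddle point and of the minima on both sides as B3LYP-D3(BJ)/def2-SVP gave them, the barrier in electronic energy above the separated molecules in the gas phase is 9.0 kcal/mol at B3LYP-D3(BJ)/def2-SVP, 7.3 kcal/mol at B3LYP-D3(BJ)/6-31G(d), 12.1 kcal/mol at M06-2X/def2-TZVP, 11.9 kcal/mol at ωB97X-D/6-311+G(d,p) and 11.5 kcal/mol at ωB97M-V/def2-TZVP. In electronic energy in the gas phase, the change from B3LYP-D3(BJ)/def2-SVP to M06-2X/def2-TZVP//B3LYP-D3(BJ)/def2-SVP raises the barrier, counted from the separated molecules, by 3.1 kcal/mol, and in electronic energy in the gas phase, the change from B3LYP-D3(BJ)/def2-SVP to ωB97X-D/6-311+G(d,p)//B3LYP-D3(BJ)/def2-SVP raises the barrier, counted from the separated molecules, by 2.9 kcal/mol. In electronic energy in the gas phase, the change from B3LYP-D3(BJ)/def2-SVP to B3LYP-D3(BJ)/6-31G(d)//B3LYP-D3(BJ)/def2-SVP lowers the barrier, counted from the separated molecules, by 1.7 kcal/mol.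

Continuum models of the medium come last. Going from the gas phase to a conductor-like polarizable continuum model of acetonitrile at B3LYP-D3(BJ)/def2-SVP, in electronic energy, raises the barrier, counted from the separated molecules, by 1.7 kcal/mol, and going from the gas phase to the SMD (solvation model based on density) continuum model of acetonitrile at B3LYP-D3(BJ)/def2-SVP, in electronic energy, raises the barrier, counted from the separated molecules, by 2.1 kcal/mol. Going from the gas phase to a conductor-like polarizable continuum model of toluene at B3LYP-D3(BJ)/def2-SVP, in electronic energy, moves the barrier, counted from the separated molecules, by 1.0 kcal/mol: the two values count as about the same, and going from the gas phase to the SMD (solvation model based on density) continuum model of toluene at B3LYP-D3(BJ)/def2-SVP, in electronic energy, raises the barrier, counted from the separated molecules, by 1.8 kcal/mol.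

The step leads to the ring. The step has a -94.6 kcal/mol reaction energy in electronic energy between the separate, relaxed molecules of the two sides at ωB97M-V/def2-TZVP//B3LYP-D3(BJ)/def2-SVP in the gas phase. The blind forecast of -62.0 kcal/mol for the reaction energy in electronic energy between the separate, relaxed molecules of the two sides at ωB97M-V/def2-TZVP//B3LYP-D3(BJ)/def2-SVP in the gas phase lies 32.6 kcal/mol over the calculated value. The path shows a -88.2 kcal/mol reaction energy in electronic energy between the minima at the two ends of the path at ωB97M-V/def2-TZVP//B3LYP-D3(BJ)/def2-SVP in the gas phase. The same path shows a -82.7 kcal/mol reaction energy in electronic energy between the minima at the two ends of the path at B3LYP-D3(BJ)/def2-SVP in the gas phase.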